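I have this step in front of me: `C[C:1](=[O:9])/[CH:8]=[C:4](/Cl)[CH3:5]>>C/[C:1]([OH:9])=[CH:8]/[C:4](Cl)=[CH2:5]`.

H5-O9 has to form. H5-C5 has to break. Those are the two bonds drawn as made and lost, and H5 is the atom that changes partners. I read the chain between them: C5, C4, C8, C1, O9. C5 is a methyl carbon on C4, and C4 also carries the chlorine. C1 carries the other methyl group and O9. On the right of the arrow, C5-C4 rises to a double bond and C8-C1 rises to a double bond. C4-C8 drops to a single bond, and C1-O9 drops to a single bond. The chlorine stays on C4.

The step drawn here, read from left to right, is a [1,5] sigmatropic shift of hydrogen from a methyl group, cis to the carbonyl group, to the oxygen of an enone or enal, giving a dienol.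

The saddle point and the minima on both sides were optimised at B3LYP-D3(BJ)/def2-SVP. Every other level is a single point on those geometries. So I have three questions. How high is the saddle point at the level that found it? What does each other level give for it? How far apart do the two minima lie at each level?

I fix my setting now. The setting, unless another is named: electronic energy, B3LYP-D3(BJ)/def2-SVP, the gas phase, with a barrier measured from the reactant at its lowest located minimum.

The level that found the structures gives a barrier of 27.4 kcal/mol at B3LYP-D3(BJ)/def2-SVP in the gas phase, in electronic energy, above the reactant at its lowest located minimum. I keep the basis set and take the next level, which gives a barrier of 27.8 kcal/mol at B3LYP/def2-SVP//B3LYP-D3(BJ)/def2-SVP in the gas phase, in electronic energy, above the reactant at its lowest located minimum. Now a new basis set on those geometries gives a barrier of 28.2 kcal/mol at B3LYP-D3(BJ)/def2-TZVP//B3LYP-D3(BJ)/def2-SVP in the gas phase, in electronic energy, above the reactant at its lowest located minimum. A new functional on that basis set gives a barrier of 25.9 kcal/mol at PBE0-D3(BJ)/def2-TZVP//B3LYP-D3(BJ)/def2-SVP in the gas phase, in electronic energy, above the reactant at its lowest located minimum.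

Now the two minima, in the same order of levels. I start from a reaction energy of 9.6 kcal/mol at B3LYP-D3(BJ)/def2-SVP in the gas phase, in electronic energy, between the reactant and the product, each at its lowest located minimum. Next comes a reaction energy of 10.0 kcal/mol at B3LYP/def2-SVP//B3LYP-D3(BJ)/def2-SVP in the gas phase, in electronic energy, between the reactant and the product, each at its lowest located minimum. The new basis set gives a reaction energy of 9.6 kcal/mol at B3LYP-D3(BJ)/def2-TZVP//B3LYP-D3(BJ)/def2-SVP in the gas phase, in electronic energy, between the reactant and the product, each at its lowest located minimum. The new functional gives a reaction energy of 9.1 kcal/mol at PBE0-D3(BJ)/def2-TZVP//B3LYP-D3(BJ)/def2-SVP in the gas phase, in electronic energy, between the reactant and the product, each at its lowest located minimum.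

Back to the saddle point. I set each level beside the level of the structures, one at a time.

Going from B3LYP-D3(BJ)/def2-SVP to B3LYP/def2-SVP//B3LYP-D3(BJ)/def2-SVP, in electronic energy in the gas phase, moves the barrier, counted from the reactant at its lowest located minimum, by 0.4 kcal/mol: the two values count as about the same.

I turn to the new basis set. Going from B3LYP-D3(BJ)/def2-SVP to B3LYP-D3(BJ)/def2-TZVP//B3LYP-D3(BJ)/def2-SVP, in electronic energy in the gas phase, moves the barrier, counted from the reactant at its lowest located minimum, by 0.8 kcal/mol: the two values count as about the same.

I end with the new functional. Going from B3LYP-D3(BJ)/def2-SVP to PBE0-D3(BJ)/def2-TZVP//B3LYP-D3(BJ)/def2-SVP, in electronic energy in the gas phase, lowers the barrier, counted from the reactant at its lowest located minimum, by 1.5 kcal/mol.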